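How high is the barrier for this step? Start with the drawing: `[Pd+:6]([c:5]1cccc2S[C@H](C(=O)O)CC(c3ccc(F)cc3C)=Nc21)(<-[OH:2][B-:3]1(OCCO1)[c:1]1ccc(cc1)F)<-[P:4](C(C)(C)C)(C(C)(C)C)C(C)(C)C>>[Pd:6]([c:1]1ccc(F)cc1)(<-[P:4](C(C)(C)C)(C(C)(C)C)C(C)(C)C)(<-[OH:2][B:3]1OCCO1)[c:5]1cccc2S[C@@H](CC(c3c(cc(cc3)F)C)=Nc12)C(O)=O`. Energies and coordinates are those of the neural network potential OrbMol v2. Pd6 carries a positive charge and holds three groups. The first is C5, part of a benzene ring fused to a seven-membered ring. That ring contains a sulfur, an imine nitrogen and a carbon bearing a carboxylic acid, and its imine carbon carries a phenyl ring with a methyl and a fluorine. The ring carbon beside C5 holds the imine nitrogen, and the drawing gives that nitrogen no bond to Pd6. The second group comes next. The phosphine is tri-tert-butylphosphine, bound through P4. The third is the hydroxyl oxygen O2, which also sits on B3. That boron carries the negative charge and has four neighbours: O2, the two oxygens of a five-membered ethylene glycol ring, and C1 of a phenyl ring with a fluorine opposite C1. The step is an aryl transfer from boron to palladium (a transmetalation). In the end drawing, B3 has three neighbours and stays attached to Pd6 through O2, while the fused ring system sits unchanged on C5. The bond Pd6-C1 is completed, and C1-B3 is lost.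

Where is C1 before anything moves? C1 already touches Pd6 at the start, though the drawing shows no bond between the two. Pd6-C1 is 2.37 Å at the outset, 2.15 Å at the top and 2.03 Å at the finish. How far has C1 left boron at the top? C1-B3 passes from 1.63 Å at the outset to 1.96 Å at the top, and the angle Pd6-C1-B3 passes from 86° at the outset to 77° at the top. What happens along the oxygen bridge? At the outset B3-O2 is 1.55 Å, at the top 1.46 Å, at the finish 1.39 Å. Pd6-O2 is 2.16 Å at the outset and 2.20 Å at the top. And the phosphine? At the outset Pd6-P4 is 2.36 Å, at the top 2.40 Å, at the finish 2.48 Å. How is palladium arranged at the top? At the top the four atoms on Pd6 pair off, C1 across from P4 and O2 across from C5. The angle C5-Pd6-O2 reads 163° at the top, against 168° at the outset and 162° at the finish. The potential aims to copy ωB97M-V/def2-TZVPD. Now the energies. Counting starts at the first minimum, with gas-phase electronic energy. This step carries a barrier of 7.6 kcal/mol. A single initial conformer underlies the barrier. The end lies 5.2 kcal/mol below the start, which leaves a barrier of 12.8 kcal/mol for the way back. This is a single step of the cycle, from a complex treated as already formed.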